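Which bonds have to be made and broken when `CC(=O)OC[C@:10]12[CH:1]=[CH:7][C@H:4]([CH2:5][CH2:2]1)[C:8](C#N)=[C:6]2C#N>>CC(=O)OC[c:10]1[cH:1][cH:7][cH:4][c:8](C#N)[c:6]1C#N.[CH2:5]=[CH2:2]` is read from left to right?

The step drawn here, read from left to right, is a retro-Diels-Alder loss of an alkene from a bicyclooctadiene to an arene.

Start with the two bonds that break, C10-C2 and C4-C5; no bond forms between atoms that are unbonded on the left. C10 and C4 are the two bridgeheads of the reactant, and three two-carbon bridges join them: C1-C7, C8-C6 and C5-C2. In the bridge of C2 and C5 each carbon has two hydrogens, with C2 attached to C10 and C5 attached to C4. These two carbons leave as ethene, and C5-C2 rises to a double bond. The remaining two bridges are drawn with double bonds, C1-C7 and C8-C6, and these stand as ring bonds of the arene on the right. C10-C1, C10-C6, C7-C4 and C4-C8, drawn single on the left, gain double-bond character, and the six carbons they join make up the six-membered ring of the arene. At C10 sits a methylene carrying the oxygen of an acetate ester, and at C4 sits one hydrogen. C1 and C7 each carry one hydrogen. C6, the neighbour of C10, and C8, the neighbour of C4, each carry a cyano group.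

One level serves throughout, B3LYP-D3(BJ)/def2-SVP, and the energies are electronic; nothing was optimised in a solvent model: the gas-phase geometries are kept, and the energy in such a model is computed on them as they are; each barrier stands above the reactant at its lowest located minimum. For this step the calculation gives a barrier of 30.4 kcal/mol in the gas phase and of 30.0 kcal/mol in a conductor-like polarizable continuum model of toluene, a shift of -0.4 kcal/mol with the change of medium. In the class as counted, 158 steps, a median shift of -0.4 kcal/mol is found, and a span of -0.6 kcal/mol to -0.1 kcal/mol for eight of ten; this step is one of the counted; it lies within that span. When a further step of the class is taken up, to get the barrier in the conductor-like model of toluene, take 0.4 kcal/mol off the one in the gas phase, the margin being 0.3 kcal/mol (so far does the span reach from its median); such a margin leaves the continuum model's own error aside; at 0.3 kcal/mol the margin is over half of the median's 0.4 kcal/mol: the rule says which way the barrier shifts rather than how far. For the step at hand, 30.4 kcal/mol less 0.4 kcal/mol gives 30.0 kcal/mol, the very value computed in the conductor-like model of toluene, to the tenth; the barrier in the gas phase, left as it is, lies 0.4 kcal/mol from the value computed in the conductor-like model of toluene.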